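`C[CH2:1]C.[H]/N=C/[N+:8]([C-:2]=C)=[CH2:9]`

Two methyl groups and the hydrogen H1 sit on C1, the central carbon of propane, beside a second hydrogen; in the other molecule a methylene end sits on C2, and N8 bears C2, C9 and an imine group: `C[CH2:1]C.[H]/N=C/[N+:8]([C-:2]=C)=[CH2:9]>>[H]/N=C/[N:8]([C:2](=C)[CH:1](C)C)[CH3:9]`.

The steps classed with this one are steps that start from two molecules, taken from a public data set and computed anew; they share one pattern of bonds with it: a carbon-carbon bond forms, a carbon-hydrogen bond forms, a carbon-hydrogen bond breaks and a carbon-nitrogen double bond becomes a single bond. In the steps of one class the same bonds change and the same ones share an atom; the members have at most 10 non-hydrogen atoms.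

How are the atoms of the charged molecule joined? N8 has a double bond to C9 and single bonds to C2 and to the imine carbon, and it carries a formal plus charge. C2 has a double bond to its methylene end, carries a formal minus charge and bears no hydrogen. C9 is a terminal carbon with two hydrogens. Propane carries no formal charge and has no multiple bond.

Which bonds change between these two molecules? Two bonds form and one breaks. C1-C2 forms and joins the two molecules. C1-H1 breaks and C9-H1 forms, in the same step. C9-N8 drops to a single bond.

What is new in the product? C1 bears C2 where H1 stood, an isopropyl group on C2. C9 with H1 is a methyl group on N8. N8 and C2 are neutral as drawn.

B3LYP-D3(BJ)/def2-SVP for energies, geometries and harmonic frequencies alike, ideal gases at 298.15 K and 1 atm each; in this class two molecules meet at the saddle point, and barriers count from the separated molecules. Zero-point energy, thermal enthalpy and entropy all change on the way up; the first two changes, and minus the temperature times the third, make the electronic barrier a free energy of activation. For this step the calculation gives 22.0 kcal/mol in electronic energy and 30.9 kcal/mol in free energy: its correction is +8.9 kcal/mol. Taken alone the entropy term amounts to +10.8 kcal/mol; joining two freely moving molecules into one unit at the saddle point trades translation and rotation for vibration. In the 64 steps counted for this class the median correction is +9.7 kcal/mol, four in five from +8.0 kcal/mol to +11.4 kcal/mol; this step's correction lies inside that range. With 9.7 kcal/mol added, the electronic barrier met the barrier in free energy within 1.7 kcal/mol in at least four of five counted steps; the same serves for a further step of the class. This step's own sum, 31.7 kcal/mol, misses the computed 30.9 kcal/mol by 0.8 kcal/mol: inside the margin.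

How often such an estimate holds was counted on some computed cases of the class; for further cases it may hold less often.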